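`CC/[N:6]=[C:4](\C)[CH-:8][N+:5]#[C:9]c1ccoc1`

Start with what sits around the atoms that matter. C9 is the carbon at the end of the triple bond to N5, and it carries a furan ring. N6 carries an ethyl group and is double-bonded to C4, which holds a methyl group. C8 links C4 to N5; it has one hydrogen and the formal negative charge, while N5 has the formal positive charge. The whole reaction as drawn is `CC/[N:6]=[C:4](\C)[CH-:8][N+:5]#[C:9]c1ccoc1>>CC[n:6]1[c:4](C)[cH:8][n:5][c:9]1-c1ccoc1`. The one new bond is C9-N6, and nothing breaks. The product holds a five-membered ring with no formal charges left: the ethyl group stays on N6, the methyl group on C4 and the furan ring on C9, while N5 carries no substituent.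

The step drawn here, read from left to right, is a ring closure of a C-imidoyl nitrile ylide to an imidazole.

A chemist planning around this step has some plain questions. How high is the barrier to joining C9 and N6? Which number deserves that name, once the kind of energy changes? And what happens to it when the method changes on the same geometries?

For all that comes next, the level is ωB97M-V/def2-TZVP//B3LYP-D3(BJ)/def2-SVP in the gas phase, the energies are given in electronic energy and a barrier is counted from the minimum at the reactant end of the path, unless something else is named. The ring closure faces a barrier that comes to 0.7 kcal/mol in electronic energy above the minimum at the reactant end of the path at ωB97M-V/def2-TZVP//B3LYP-D3(BJ)/def2-SVP in the gas phase.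

Now take the kinds of energy one at a time. Zero-point energy is the next thing to bring in, and the step then shows a barrier that comes to 0.6 kcal/mol in electronic energy with zero-point energy above the minimum at the reactant end of the path at ωB97M-V/def2-TZVP//B3LYP-D3(BJ)/def2-SVP in the gas phase.

The enthalpy of activation is the heat content of the saddle point minus that of the starting minimum, with vibrational energy and the pressure-volume term counted in.

For this step the calculation has a barrier that comes to 0.1 kcal/mol in enthalpy above the minimum at the reactant end of the path at ωB97M-V/def2-TZVP//B3LYP-D3(BJ)/def2-SVP in the gas phase. Free energy comes next, with a barrier that comes to 1.6 kcal/mol in free energy (harmonic, 1 atm) above the minimum at the reactant end of the path at ωB97M-V/def2-TZVP//B3LYP-D3(BJ)/def2-SVP in the gas phase. A change of standard state brings a barrier that comes to 1.6 kcal/mol in free energy (harmonic, 1 M) above the minimum at the reactant end of the path at ωB97M-V/def2-TZVP//B3LYP-D3(BJ)/def2-SVP in the gas phase. Going from electronic energy to free energy (harmonic, 1 atm) at B3LYP-D3(BJ)/def2-SVP in the gas phase moves the barrier, counted from the minimum at the reactant end of the path, by 0.9 kcal/mol: the two values count as about the same. Handling the low modes in another way gives a barrier that comes to 1.3 kcal/mol in free energy (low modes after Grimme, 1 atm) above the minimum at the reactant end of the path at ωB97M-V/def2-TZVP//B3LYP-D3(BJ)/def2-SVP in the gas phase. That treatment, with the change of standard state as well, brings a barrier that comes to 1.3 kcal/mol in free energy (low modes after Grimme, 1 M) above the minimum at the reactant end of the path at ωB97M-V/def2-TZVP//B3LYP-D3(BJ)/def2-SVP in the gas phase.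

Now the geometries stay put and the method changes. On the geometries optimised at B3LYP-D3(BJ)/def2-SVP, the saddle point's and those of the minima on both sides, the barrier in electronic energy above the minimum at the reactant end of the path in the gas phase comes to 1.1 kcal/mol at B3LYP-D3(BJ)/def2-SVP, 1.3 kcal/mol at B3LYP-D3(BJ)/def2-TZVP, 2.1 kcal/mol at M06-2X/def2-TZVP and 0.7 kcal/mol at ωB97M-V/def2-TZVP. With B3LYP-D3(BJ)/def2-SVP as the reference, B3LYP-D3(BJ)/def2-TZVP//B3LYP-D3(BJ)/def2-SVP moves the barrier, counted from the minimum at the reactant end of the path, by no more than 0.2 kcal/mol, in electronic energy in the gas phase: the two values count as about the same.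

Where does the step lead? The ring closure has a reaction energy that comes to -68.0 kcal/mol in electronic energy between the minima at the two ends of the path at ωB97M-V/def2-TZVP//B3LYP-D3(BJ)/def2-SVP in the gas phase. The same step has a reaction energy that comes to -62.4 kcal/mol in electronic energy between the minima at the two ends of the path at B3LYP-D3(BJ)/def2-SVP in the gas phase.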